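The step as drawn is `[CH:5]#[N+:1][O-:9].CS[C:2]1=[CH:6]C(=O)CCC1>>CS[C@@:2]12CCCC(=O)[C@@H:6]1[CH:5]=[N:1][O:9]2`. C2 carries a sulfur-bound methyl group and shares a carbon-carbon double bond with C6 inside a six-membered ring. C6 bears one hydrogen and stands next to the ring ketone, so sulfur and the carbonyl group flank the double bond at its two ends. In the other molecule, C5 carries one hydrogen and a triple bond to N1, and N1, formally positive, holds O9, formally negative. Partner A is `[CH:5]#[N+:1][O-:9]`, which bears N1, C5 and O9, and partner B is `CS[C:2]1=[CH:6]C(=O)CCC1`, which bears C2 and C6. The step drawn here, read from left to right, is a 1,3-dipolar cycloaddition of a nitrile oxide to an alkene.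

C5-C6 and O9-C2 are the two new bonds, and they close a five-membered ring of C2, C6, C5, N1 and O9. C6-C2 drops to a single bond, and C5-N1 appears in the product as a double bond. Three questions are open. Do the two new bonds advance at one pace? Which partner gives up electrons? What does it cost to bend each partner into shape, and how high is the barrier that results?

The optimised saddle point has C5-C6 at 2.08 Å and O9-C2 at 2.54 Å at the transition state. The path ends with C5-C6 measuring 1.50 Å at the product end of the path and O9-C2 measuring 1.44 Å. How far has each bond come in electronic terms? Charges are IAO charges and bond orders are Wiberg bond orders in the IAO basis, at B3LYP-D3(BJ)/def2-SVP. The bond order of O9-C2 at the transition state, 0.18, is smaller than that of C5-C6, 0.35. Expressed as progress, C5-C6 has covered 36% of the way to its product bond order at the transition state, and O9-C2 has covered 19% of the way to its product bond order. Along the path O9-C2 lags behind C5-C6. In the mode that crosses the saddle, with a single imaginary frequency of 457i cm-1, C5-C6 makes up 83% of the stretching of the two forming bonds in the imaginary mode. Placed on the path as a whole, the saddle point is early, and the path runs in one stage.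

Now the direction of charge flow: partner B has given up 0.10 e of charge at the transition state, and partner A has taken up 0.10 e of charge at the transition state. The energies come next. Energies are given in electronic energy at ωB97M-V/def2-TZVP//B3LYP-D3(BJ)/def2-SVP in the gas phase and a barrier is counted from the complex of the two partners, unless something else is named. On the orbital side, the gap from the HOMO of partner A to the LUMO of partner B at B3LYP-D3(BJ)/def2-SVP, 6.1 eV, is smaller than the gap from the HOMO of partner B to the LUMO of partner A at B3LYP-D3(BJ)/def2-SVP, 6.5 eV. What does the bending cost? The electronic distortion energy of partner B at B3LYP-D3(BJ)/def2-SVP in the gas phase, 6.4 kcal/mol, is smaller than that of partner A, 20.1 kcal/mol. Opposite this stands an electronic interaction energy of -18.2 kcal/mol between the two distorted partners at the transition state at B3LYP-D3(BJ)/def2-SVP in the gas phase.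

How high is the climb? The calculation gives a barrier of 20.3 kcal/mol at ωB97M-V/def2-TZVP//B3LYP-D3(BJ)/def2-SVP in the gas phase, in electronic energy, above the complex of the two partners. Where does the step end? It closes with a -36.8 kcal/mol reaction energy at ωB97M-V/def2-TZVP//B3LYP-D3(BJ)/def2-SVP in the gas phase, in electronic energy, between the minima at the two ends of the path.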